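`F[C:9]F.C[C:3](C)=[CH:7]c1ccoc1`

Both reactions start from the same carbene, `F[C:9]F`, whose carbon C9 holds two fluorines. In both, it meets an alkene in which C3 carries two methyl groups and C7 carries one hydrogen. Drawn for the 3-furyl member, the step is `F[C:9]F.C[C:3](C)=[CH:7]c1ccoc1>>C[C:3]1(C)[C:9](F)(F)[C@H:7]1c1ccoc1`. Two bonds form, C9-C3 and C9-C7, and C3-C7 drops to a single bond. The product of either reaction holds a three-membered ring of carbons.

One thing differs: the group on C7. The 3-furyl member starts from `C[C:3](C)=[CH:7]c1ccoc1`, where that group is a five-membered ring holding one oxygen and two double bonds. The cyclopentyl member starts from `C[C:3](C)=[CH:7]C1CCCC1`, where it is a saturated five-membered ring of carbons. Each group stands directly on C7, an atom at which a new bond forms, and one atom away from C3, where the other new bond forms.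

What has to be known before anything can be said about this swap? Does it touch the barrier at all, and in which direction? Does it alter the transition state at the atom that bears the group, or at the other reacting atoms? Does it move the place where the step ends?

The barrier comes first. What follows is electronic energy at ωB97M-V/def2-TZVP on geometries from B3LYP-D3(BJ)/def2-SVP in the gas phase wherever nothing else is named, with each barrier counted from the separated molecules. For this pair, going from the 3-furyl member to the cyclopentyl member lowers the barrier in electronic energy above the separated molecules at ωB97M-V/def2-TZVP//B3LYP-D3(BJ)/def2-SVP in the gas phase by 2.0 kcal/mol, from 6.6 kcal/mol to 4.6 kcal/mol.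

That gives the size of the effect and leaves the structures still to be examined. What do the two transition states look like? By bond order is meant the Wiberg bond order in the IAO basis, by charge the IAO charge, at B3LYP-D3(BJ)/def2-SVP. Where on the path does each one stand? The transition state is early in both members.

The bond to examine next is C9-C7, at the atom bearing the group, and then C9-C3, at the other alkene carbon. How far has each come, how evenly do the two change, and what charge sits on C9 and on C3? The two members are about the same in the mean share of their change in bond order that the two forming bonds have made, the charge on C9, the charge on C3 and the synchronicity, all at the transition state.

One charge is still open, the one on C7 itself. The charge on C7 at the transition state of the 3-furyl member, -0.13 e, is more negative than that at the transition state of the cyclopentyl member, -0.10 e.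

Where does each step end? The reaction energy in electronic energy between the separate, relaxed molecules of the two sides at ωB97M-V/def2-TZVP//B3LYP-D3(BJ)/def2-SVP in the gas phase for the cyclopentyl member, -51.2 kcal/mol, is lower than that for the 3-furyl member, -49.5 kcal/mol.

A sceptic also wants to see the barriers from the method that produced the geometries, set beside the first pair. The barrier in electronic energy above the separated molecules at B3LYP-D3(BJ)/def2-SVP in the gas phase for the cyclopentyl member, -2.9 kcal/mol, is lower than that for the 3-furyl member, -1.0 kcal/mol.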